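The bonds to be made and broken are named by the labels of the drawn reaction, `CC[C:7]1(CC)[N:3]=[N:8][CH2:1][S:5]1>>CC[C-:7](CC)[S+:5]=[CH2:1].[N:3]#[N:8]`. As drawn, from left to right, this step is a loss of dinitrogen from a 2,5-dihydro-1,3,4-thiadiazole to a reactive thiocarbonyl ylide, which goes on to a thiirane in the Barton-Kellogg olefination. C1-N8 and N3-C7 break, and no pair of atoms that stands apart in the reactant is newly bonded on the product side. The reactant is a neutral five-membered ring of one sulfur, two nitrogen and two carbon atoms. In it, C7 carries two ethyl groups and is bonded to N3 and S5. C1 is a methylene carbon between N8 and S5, and N3 and N8 share a double bond. The product side holds two molecules. One is dinitrogen, made of N3 and N8, in which N8-N3 is a triple bond. The other is the open-chain ylide: C1-S5 rises to a double bond, S5 bears a formal positive charge, and C7, with its two ethyl groups, bears a formal negative charge. Only the level of the energy changes: the geometries are those of B3LYP-D3(BJ)/def2-SVP; electronic energies in the gas phase are used throughout; reaction energies are differences between the separate, relaxed molecules of the two sides. For this step the calculation gives a reaction energy of 6.5 kcal/mol at M06-2X/def2-TZVP and of 8.7 kcal/mol at ωB97M-V/def2-TZVP: a shift of +2.2 kcal/mol. Among the 31 steps counted for this class, the median shift is +3.5 kcal/mol and eight of ten fall between +2.2 kcal/mol and +4.1 kcal/mol; this step, one of those counted, lies at the lower end of that span. For a further step in this class, the estimate of the reaction energy at ωB97M-V/def2-TZVP is the value at M06-2X/def2-TZVP plus 3.5 kcal/mol, usually to within 1.3 kcal/mol (how far the span above reaches from its median); what the margin covers is the shift's spread among the counted steps, not the error of either level. Applied to this step, the rule turns 6.5 kcal/mol into 10.0 kcal/mol (plus 3.5 kcal/mol), where ωB97M-V/def2-TZVP gives 8.7 kcal/mol; the difference, 1.3 kcal/mol, is inside the margin.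

How often such an estimate holds was counted on some computed cases of the class; for further cases it may hold less often.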